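The forecaster could see the two structures, the bonds that change, the level, the medium and what was asked. It could see no number from the calculation: no energy, no length and no bond order. The step as drawn is `CC(=O)[N-:6]/[N+:7](C)=[N:5]/C(F)(F)F.FC(F)(F)[C:9]#[CH:2]>>CC(=O)[N:6]1[N:7](C)[N:5](C(F)(F)F)[CH:2]=[C:9]1C(F)(F)F`.

The step drawn here, read from left to right, is a 1,3-dipolar cycloaddition of an azimine to an alkyne.

What do the structures show? Partner A is `CC(=O)[N-:6]/[N+:7](C)=[N:5]/C(F)(F)F`, which bears N5, N6 and N7, and partner B is `[CH:2]#[C:9]C(F)(F)F`, which bears C2 and C9. N6 bears the acetyl group and a formal negative charge. N7 bears the methyl group and a formal positive charge. N5 is joined to N7 by a double bond as drawn, and it carries a trifluoromethyl group. On the alkyne, C9 bears the other trifluoromethyl group and C2 carries the hydrogen. Two new bonds form, N5-C2 and N6-C9. C2-C9 is a triple bond in partner B and a double bond in the product, while N5-N7 drops to a single bond. The product holds a ring of five atoms: N5, N7, N6, C9 and C2.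

How high should the barrier be? The forecaster reasoned that an azimine is a reactive dipole with a small frontier-orbital gap. It thought that the trifluoromethyl group would activate the alkyne. It expected a barrier below what an azide would need and above what the most reactive ylides would show.

Should the two forming bonds be equal at the transition state? The forecaster expected them to differ. It reasoned that the terminal carbon C2 would be the more electrophilic end of the alkyne and the more open one. The forecaster argued that N5 approaching C2 would keep the two trifluoromethyl groups apart. The forecaster thought that the acetyl group would spread the charge on N6 and make that atom a sluggish nucleophile toward C9. N5-C2 should be the shorter of the two at the transition state, and N6-C9 should be the longer.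

Where on the path should the transition state stand? The forecaster judged the cycloaddition strongly exothermic, with two new sigma bonds gained and only pi bonds given up. The forecaster inferred an early transition state with both forming bonds still long.

Now to the calculation, and to the frontier orbitals of the two partners. Partner A has the HOMO of partner A at -7.4 eV at B3LYP-D3(BJ)/def2-SVP and the LUMO of partner A at -2.4 eV at B3LYP-D3(BJ)/def2-SVP. Partner B has the HOMO of partner B at -8.9 eV at B3LYP-D3(BJ)/def2-SVP and the LUMO of partner B at -0.3 eV at B3LYP-D3(BJ)/def2-SVP. Here the gap from the HOMO of partner B to the LUMO of partner A at B3LYP-D3(BJ)/def2-SVP, 6.5 eV, is smaller than the gap from the HOMO of partner A to the LUMO of partner B at B3LYP-D3(BJ)/def2-SVP, 7.1 eV.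

How high is the climb? Energies are given in electronic energy at ωB97M-V/def2-TZVP//B3LYP-D3(BJ)/def2-SVP in the gas phase, unless something else is named, and a barrier is counted from the complex of the two partners. For the whole step the calculation has a reaction energy in electronic energy between the minima at the two ends of the path at ωB97M-V/def2-TZVP//B3LYP-D3(BJ)/def2-SVP in the gas phase that comes to -57.4 kcal/mol. The climb comes out as an 18.1 kcal/mol barrier in electronic energy above the complex of the two partners at ωB97M-V/def2-TZVP//B3LYP-D3(BJ)/def2-SVP in the gas phase. The blind forecast of 17.0 kcal/mol for the barrier in electronic energy above the complex of the two partners at ωB97M-V/def2-TZVP//B3LYP-D3(BJ)/def2-SVP in the gas phase was 1.1 kcal/mol too low, which counts as a hit.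

What does the saddle point look like? The calculation locates a transition state with a single imaginary frequency of 324i cm-1. Along the path the bonds change in one stage. Of the stretching of the two forming bonds in the imaginary mode, N5-C2 makes up 54%.

The optimised structure has N5-C2 measuring 2.07 Å at the transition state. The forecast of 2.18 Å for N5-C2 was 0.11 Å too long, which counts as a hit. For the other forming bond the calculation has N6-C9 measuring 2.29 Å. The forecast of 2.42 Å for N6-C9 was 0.13 Å too long, which counts as a hit. For scale, the closed ring has N5-C2 measuring 1.42 Å at the product end of the path and N6-C9 measuring 1.42 Å.

By bond order is meant the Wiberg bond order in the IAO basis, by charge the IAO charge, at B3LYP-D3(BJ)/def2-SVP. With these measures, how far have the bonds come? The two forming bonds carry an N5-C2 bond order of 0.36 at the transition state and an N6-C9 bond order of 0.26. The bonds of the dipole and the alkyne show an N5-N7 bond order of 1.28, an N6-N7 bond order of 1.36 and a C2-C9 bond order of 2.48. N5-C2 stands at 34% of its change in bond order, and N6-C9 stands at 24% of its change in bond order. On average the two forming bonds stand at 29% of their change in bond order. The blind forecast that the transition state would be early holds: the transition state is early.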